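A: Take `O=[N+]([O-])c1cccc([C@@H:6]2[CH:8]=[CH:3][CH2:5][S:9]2(=O)=O)c1>>O=[N+]([O-])c1cccc(/[CH:6]=[CH:8]/[CH:3]=[CH2:5])c1.O=[S:9]=O`. The bonds to break are C6-S9 and C5-S9, the two that hold the sulfur in the reactant's ring, and no bond forms between atoms that were apart.

B: Then what happens to the carbons?

A: The reactant has a five-membered ring. Read round it, the atoms are S9, C6, C8, C3 and C5, with C5 bonded back to S9. C8 and C3 carry the ring's one double bond. Once the sulfur has left, the four carbons stand as an open chain.

B: Which bonds in that chain change?

A: C6-C8 rises to a double bond. C3-C5 rises to a double bond. C8-C3 drops to a single bond. The chain is the diene of the product, and S9 leaves with its two oxygens as sulfur dioxide.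

B: Are the two ends of the chain alike?

A: They differ. C6 carries one hydrogen and the nitrophenyl group, with the nitro group meta to the ring carbon joined to C6, and C5 is a methylene end.

B: And the stereochemistry at C6?

A: C6 is a stereocentre in the reactant. The products hold no stereocentre, and the C6-C8 double bond is drawn E in the diene.

B: Does the aryl group take part?

A: The aryl ring and the nitro group keep all their bonds, and C6 stays joined to the aryl ring.

B: So both bonds at S9 change in the same step?

A: Yes, one step leads from the ring to the two products.

B: How high is its saddle point?

A: Each number in a solvent rests on single points at the gas-phase geometries, in electronic energy at B3LYP-D3(BJ)/def2-SVP, and is set against the gas phase; the barrier is counted from the minimum at the reactant end of the path; up to 0.5 kcal/mol counts as about the same. For this step the calculation gives a barrier of 16.4 kcal/mol in the gas phase.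

B: In the conductor-like model acetonitrile raises the barrier by 0.9 kcal/mol and toluene raises it by 0.5 kcal/mol: the second counts as about the same as in the gas phase.

A: In SMD acetonitrile raises the barrier by 0.6 kcal/mol and toluene raises it by 0.1 kcal/mol: the second counts as about the same as in the gas phase.

B: Which of the two continuum models is used, the conductor-like one or SMD, moves the barrier by no more than 0.5 kcal/mol for either solvent.

A: The charges are IAO charges. The labelled atoms are the sulfur S9 and the ring carbons C6, C8, C3 and C5, and at them C6-S9 and C5-S9 break, C6-C8 and C3-C5 rise to double bonds, and C8-C3 drops to a single bond.

B: Signs aside, the labelled atoms bear 0.62 e less charge at the transition state than at the reactant end of the path. In every 100 steps computed alike whose labelled atoms bear over 0.10 e less charge, signs aside, at the transition state, acetonitrile in the conductor-like model lowers the barrier in 31, raises it in 33 and leaves it about the same in 36: this step belongs to the 33 with the higher barrier; in SMD acetonitrile raises this step's barrier. For steps of this kind the more reliable ωB97M-V/def2-TZVP puts the gas-phase barrier about 14 kcal/mol higher than B3LYP-D3(BJ)/def2-SVP does, which would make it about 30 kcal/mol for this step.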